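What sits on the reacting atoms? In `Cl/[CH:2]=[CH:4]/[CH:5]=[CH2:6]` a chlorine sits on C2, while the far end of the chain, C6, is a bare methylene end. In `COC(=O)C[CH:8]=[O:9]` the aldehyde carbon C8 carries O9 and a methylene group that leads on to the ester group.

Which bonds change? The reaction as drawn is `Cl/[CH:2]=[CH:4]/[CH:5]=[CH2:6].COC(=O)C[CH:8]=[O:9]>>COC(=O)C[C@@H:8]1[CH2:6][CH:5]=[CH:4][C@H:2](Cl)[O:9]1`. C6-C8 forms and C2-O9 forms, so a ring of six atoms closes, with the chlorine on the ring carbon next to O9. C8-O9 drops to a single bond. C6-C5 and C4-C2 drop to single bonds as well, and C5-C4 rises to a double bond.

The step drawn here, read from left to right, is a hetero-Diels-Alder reaction of a diene with a heterodienophile.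

What would one expect from these structures? The forecaster reasoned that a strong carbon-oxygen pi bond would have to be disrupted. It also reasoned that the diene would have to adopt its less favoured planar cis conformation. The barrier should therefore stand somewhat above that of the all-carbon case. The forecaster argued that the step would trade one carbon-carbon pi bond and one carbon-oxygen pi bond for two new single bonds. The strong carbonyl pi bond should reduce the gain relative to the all-carbon case. The step should still release energy, with a little help from the chlorine next to the ring oxygen.

How high is the barrier? For the numbers, what follows is electronic energy at ωB97M-V/def2-TZVP on geometries from B3LYP-D3(BJ)/def2-SVP in the gas phase, with each barrier counted from the separated molecules, wherever nothing else is named. The calculation finds a barrier of 22.3 kcal/mol in electronic energy above the separated molecules at ωB97M-V/def2-TZVP//B3LYP-D3(BJ)/def2-SVP in the gas phase. The blind forecast of 27.0 kcal/mol for the barrier in electronic energy above the separated molecules at ωB97M-V/def2-TZVP//B3LYP-D3(BJ)/def2-SVP in the gas phase was 4.7 kcal/mol too high.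

What does the kind of energy do to this figure? Zero-point energy comes first, the vibrational energy that a molecule keeps even at the lowest possible temperature. With that term the saddle point stands at a barrier of 24.7 kcal/mol in electronic energy with zero-point energy above the separated molecules at ωB97M-V/def2-TZVP//B3LYP-D3(BJ)/def2-SVP in the gas phase. Next comes a barrier of 23.6 kcal/mol in enthalpy above the separated molecules at ωB97M-V/def2-TZVP//B3LYP-D3(BJ)/def2-SVP in the gas phase. The step after that brings a barrier of 38.5 kcal/mol in free energy (harmonic, 1 atm) above the separated molecules at ωB97M-V/def2-TZVP//B3LYP-D3(BJ)/def2-SVP in the gas phase. A different treatment of the low modes yields a barrier of 39.1 kcal/mol in free energy (low modes after Grimme, 1 atm) above the separated molecules at ωB97M-V/def2-TZVP//B3LYP-D3(BJ)/def2-SVP in the gas phase. The standard state is the last choice, and it leads to a barrier of 36.6 kcal/mol in free energy (harmonic, 1 M) above the separated molecules at ωB97M-V/def2-TZVP//B3LYP-D3(BJ)/def2-SVP in the gas phase and a barrier of 37.2 kcal/mol in free energy (low modes after Grimme, 1 M) above the separated molecules at ωB97M-V/def2-TZVP//B3LYP-D3(BJ)/def2-SVP in the gas phase.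

From where is the climb counted? The two partners can first meet in a complex, the minimum at the reactant end of the path. Counted from there, the calculation has a barrier of 25.6 kcal/mol in electronic energy above the complex of the two partners at ωB97M-V/def2-TZVP//B3LYP-D3(BJ)/def2-SVP in the gas phase. The free-energy count from that complex comes to a barrier of 29.3 kcal/mol in free energy (low modes after Grimme, 1 atm) above the complex of the two partners at ωB97M-V/def2-TZVP//B3LYP-D3(BJ)/def2-SVP in the gas phase.

Where does the step lead? It ends in `COC(=O)C[C@@H]1CC=C[C@H](Cl)O1`.

The path has a -29.2 kcal/mol reaction energy in electronic energy between the minima at the two ends of the path at ωB97M-V/def2-TZVP//B3LYP-D3(BJ)/def2-SVP in the gas phase.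

The geometry method assigns it a -27.8 kcal/mol reaction energy in electronic energy between the minima at the two ends of the path at B3LYP-D3(BJ)/def2-SVP in the gas phase.

The two sides show a -32.5 kcal/mol reaction energy in electronic energy between the separate, relaxed molecules of the two sides at ωB97M-V/def2-TZVP//B3LYP-D3(BJ)/def2-SVP in the gas phase.

The blind forecast of -22.0 kcal/mol for the reaction energy in electronic energy between the separate, relaxed molecules of the two sides at ωB97M-V/def2-TZVP//B3LYP-D3(BJ)/def2-SVP in the gas phase was 10.5 kcal/mol too high.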